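The bonds to be made in `Br/[CH:3]=[CH:5]/[CH:9]=[CH2:8].FC[CH:7]=[O:2]>>FC[C@@H:7]1[CH2:8][CH:9]=[CH:5][C@@H:3](Br)[O:2]1` are C8-C7 and C3-O2. C8 is the methylene end of the diene and C3 is its other end, the carbon that bears the bromine; C7 is the carbonyl carbon of the aldehyde, which also carries the fluoromethyl group, and O2 is the carbonyl oxygen. C7-O2 drops to a single bond, as do C8-C9 and C5-C3, and C9-C5 rises to a double bond. In the drawn product, C7, C8, C9, C5, C3 and O2 make up a ring of six atoms. The step drawn here, read from left to right, is a hetero-Diels-Alder reaction of a diene with a heterodienophile. At the saddle point the reacting atoms form a ring of six atoms, and the shape of this transition state is exo. The saddle point and the minima on both sides were optimised at B3LYP-D3(BJ)/def2-SVP, and every other level used for this step is a single point on those geometries. How high is the barrier? And how far does its value differ at PBE0-D3(BJ)/def2-TZVP, at ωB97X-D/def2-SVP and at ωB97X-D/def2-TZVP? Here the level is B3LYP-D3(BJ)/def2-SVP in the gas phase, energies are told in electronic energy and a barrier is measured from the separated molecules, save where something else is named.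

The shifts between levels come first, taken one functional after another and then one basis set after another. With functional and basis set both exchanged, set against B3LYP-D3(BJ)/def2-SVP, PBE0-D3(BJ)/def2-TZVP//B3LYP-D3(BJ)/def2-SVP moves the barrier, counted from the separated molecules, by 0.6 kcal/mol: the two values count as about the same; both barriers are in electronic energy in the gas phase. With the basis set of the geometry retained and the functional exchanged, set against B3LYP-D3(BJ)/def2-SVP, ωB97X-D/def2-SVP//B3LYP-D3(BJ)/def2-SVP raises the barrier, counted from the separated molecules, by 3.9 kcal/mol; both barriers are in electronic energy in the gas phase. With that same functional on the other basis set, set against B3LYP-D3(BJ)/def2-SVP, ωB97X-D/def2-TZVP//B3LYP-D3(BJ)/def2-SVP raises the barrier, counted from the separated molecules, by 7.0 kcal/mol; both barriers are in electronic energy in the gas phase.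

The barriers themselves stand in the same order of levels. The step faces a barrier that comes to 18.0 kcal/mol above the separated molecules, in electronic energy at B3LYP-D3(BJ)/def2-SVP in the gas phase. Next in the order stands a barrier that comes to 18.6 kcal/mol above the separated molecules, in electronic energy at PBE0-D3(BJ)/def2-TZVP//B3LYP-D3(BJ)/def2-SVP in the gas phase. Then comes a barrier that comes to 21.9 kcal/mol above the separated molecules, in electronic energy at ωB97X-D/def2-SVP//B3LYP-D3(BJ)/def2-SVP in the gas phase. The order closes with a barrier that comes to 25.0 kcal/mol above the separated molecules, in electronic energy at ωB97X-D/def2-TZVP//B3LYP-D3(BJ)/def2-SVP in the gas phase.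

The two ends of the path remain. What energy separates `C=C/C=C/Br` and `O=CCF` from `FC[C@@H]1CC=C[C@@H](Br)O1`, level by level? The step carries a -37.0 kcal/mol reaction energy between the separate, relaxed molecules of the two sides, in electronic energy at B3LYP-D3(BJ)/def2-SVP in the gas phase. Next in the order stands a -38.8 kcal/mol reaction energy between the separate, relaxed molecules of the two sides, in electronic energy at PBE0-D3(BJ)/def2-TZVP//B3LYP-D3(BJ)/def2-SVP in the gas phase. Then comes a -40.3 kcal/mol reaction energy between the separate, relaxed molecules of the two sides, in electronic energy at ωB97X-D/def2-SVP//B3LYP-D3(BJ)/def2-SVP in the gas phase. The order closes with a -33.7 kcal/mol reaction energy between the separate, relaxed molecules of the two sides, in electronic energy at ωB97X-D/def2-TZVP//B3LYP-D3(BJ)/def2-SVP in the gas phase.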